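Start with what is drawn. The reactant `C=[CH:1][C@H:3](O)[C:9](=[O:7])[N:4](C)C` has C3 at its centre: C3 bears a hydroxyl group, the vinyl group through C1, and the amide carbonyl carbon C9. C9 is double-bonded to O7 and single-bonded to N4, which bears two methyl groups. C1 is the inner carbon of the vinyl group, with a terminal methylene end beside it.

The products are `[O:7]=[C:9]=[CH:3]O` and `C=[CH:1][N:4](C)C`. Reading one side against the other, the vinyl group changes its partner. C3-C1 breaks, N4-C9 breaks, and N4-C1 forms. What remains of the backbone is C3, C9 and O7 in a row, and C3-C9 rises to a double bond. The hydroxyl group stays on C3 and the two methyl groups stay on N4.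

At the saddle point, C1, C3, C9 and N4 make up a ring of four reacting atoms, and O7 hangs outside that ring on C9.

The saddle point and the minima on both sides of it were optimised at B3LYP-D3(BJ)/def2-SVP; each further level is a single point on those geometries. Two questions are open. How high is the climb for swapping a carbon-carbon bond and an amide bond for one new carbon-nitrogen bond? And how does that number differ once another level is named?

A word on conventions: unless something else is named, an energy here is an electronic energy at B3LYP-D3(BJ)/def2-SVP in the gas phase, and a barrier is counted from the minimum at the reactant end of the path.

For the geometry's own level the result is a barrier of 88.5 kcal/mol in electronic energy above the minimum at the reactant end of the path at B3LYP-D3(BJ)/def2-SVP in the gas phase. The two fragments come out with a 37.7 kcal/mol reaction energy in electronic energy between the minima at the two ends of the path at B3LYP-D3(BJ)/def2-SVP in the gas phase.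

Next, the level with the same basis set. It yields a barrier of 90.2 kcal/mol in electronic energy above the minimum at the reactant end of the path at B3LYP/def2-SVP//B3LYP-D3(BJ)/def2-SVP in the gas phase. As for the shift, going from B3LYP-D3(BJ)/def2-SVP to B3LYP/def2-SVP//B3LYP-D3(BJ)/def2-SVP, in electronic energy in the gas phase, raises the barrier, counted from the minimum at the reactant end of the path, by 1.7 kcal/mol. The fragmentation itself has a 37.2 kcal/mol reaction energy in electronic energy between the minima at the two ends of the path at B3LYP/def2-SVP//B3LYP-D3(BJ)/def2-SVP in the gas phase.

Then come the two levels with the other basis set. The calculation finds a barrier of 91.1 kcal/mol in electronic energy above the minimum at the reactant end of the path at M06-2X/def2-TZVP//B3LYP-D3(BJ)/def2-SVP in the gas phase. Here going from B3LYP-D3(BJ)/def2-SVP to M06-2X/def2-TZVP//B3LYP-D3(BJ)/def2-SVP, in electronic energy in the gas phase, raises the barrier, counted from the minimum at the reactant end of the path, by 2.6 kcal/mol. Alongside it stands a 38.1 kcal/mol reaction energy in electronic energy between the minima at the two ends of the path at M06-2X/def2-TZVP//B3LYP-D3(BJ)/def2-SVP in the gas phase.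

The remaining single point returns a barrier of 91.6 kcal/mol in electronic energy above the minimum at the reactant end of the path at ωB97M-V/def2-TZVP//B3LYP-D3(BJ)/def2-SVP in the gas phase. With it comes a 39.1 kcal/mol reaction energy in electronic energy between the minima at the two ends of the path at ωB97M-V/def2-TZVP//B3LYP-D3(BJ)/def2-SVP in the gas phase. Against the starting level, going from B3LYP-D3(BJ)/def2-SVP to ωB97M-V/def2-TZVP//B3LYP-D3(BJ)/def2-SVP, in electronic energy in the gas phase, raises the barrier, counted from the minimum at the reactant end of the path, by 3.1 kcal/mol.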